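`Br[c:3]1o[cH:8][cH:1][cH:7]1.O=C[CH:4]=[CH2:2]`

Six atoms make up the ring in which the bonds change at the saddle point: C3, C7, C1 and C8 from the furan, C2 and C4 from the alkene. The furan is `Br[c:3]1o[cH:8][cH:1][cH:7]1`, with bromine on C3 and the ring oxygen joining C3 to C8. Its partner is `O=C[CH:4]=[CH2:2]`, where C4 carries the aldehyde group and C2 is the methylene end.

Reading the drawn structures forward, C3-C4 forms and C8-C2 forms. Inside the furan, C3-C7 drops to a single bond and C1-C8 drops to a single bond, while C7-C1 rises to a double bond. In the alkene, C4-C2 drops to a single bond. What comes out is the oxygen-bridged bicycle `O=C[C@@H:4]1[C@:3]2(Br)O[C@@H:8]([CH:1]=[CH:7]2)[CH2:2]1`, with bromine still on C3 at a bridgehead and the aldehyde group on the neighbouring C4. The saddle point located for this approach is the exo one, with the enal s-cis. It and the minima on both sides were optimised at B3LYP-D3(BJ)/def2-SVP in the gas phase, and every other level is a single point on those structures.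

A chemist who finds a barrier in a paper gets it at one level only. How far does the number for this step depend on the level named beside it? What does a change of basis set do to it, and what does a change to another level altogether do?

A word on conventions comes before any energy: unless something else is named, an energy here is an electronic energy at B3LYP-D3(BJ)/def2-SVP in the gas phase, and a barrier is counted from the separated molecules.

Take the shifts before the barriers. With the other basis set, in electronic energy in the gas phase, the change from B3LYP-D3(BJ)/def2-SVP to B3LYP-D3(BJ)/6-31G(d)//B3LYP-D3(BJ)/def2-SVP moves the barrier, counted from the separated molecules, by 0.6 kcal/mol, which counts as about the same. For the remaining level, in electronic energy in the gas phase, the change from B3LYP-D3(BJ)/def2-SVP to M06-2X/def2-TZVP//B3LYP-D3(BJ)/def2-SVP raises the barrier, counted from the separated molecules, by 4.7 kcal/mol.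

Now the heights themselves, in the same order of levels. For this exo saddle point, keeping the structures of the saddle point and of the minima on both sides as B3LYP-D3(BJ)/def2-SVP gave them, the barrier in electronic energy above the separated molecules in the gas phase is 15.0 kcal/mol at B3LYP-D3(BJ)/def2-SVP, 14.4 kcal/mol at B3LYP-D3(BJ)/6-31G(d) and 19.8 kcal/mol at M06-2X/def2-TZVP.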